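`CS[C:1](=[S:8])[O:2][c:5]1ccccc1-c1ccc(Br)cc1>>CS[C:1]([S:8][c:5]1ccccc1-c1ccc(Br)cc1)=[O:2]`

`CS[C:1](=[S:8])[O:2][c:5]1ccccc1C(F)F>>CS[C:1]([S:8][c:5]1ccccc1C(F)F)=[O:2]`

Read from left to right, both reactions drawn here are of one class: each is a 1,3 shift of an aryl group from oxygen to sulfur in O-aryl thiono compounds.

The two structures differ in one group: a 4-bromophenyl group in the 4-bromophenyl member, a difluoromethyl group in the difluoromethyl member. Every other atom is common to the two reactants. Each reactant is built around a central carbon, C1, which holds a methylthio group, a double bond to S8 and a single bond to O2. O2 links C1 to C5, a carbon of a benzene ring.

In each reaction as drawn, the C5-S8 bond forms and the C5-O2 bond breaks. At the central carbon, O2-C1 rises to a double bond and C1-S8 drops to a single bond. The methylthio group stays on C1 throughout the drawing.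

The varied group stands on the ring carbon next to C5, an atom that gains one bond and loses another; the group's own atoms gain and lose none. The 4-bromophenyl group is a second benzene ring, joined by a carbon-carbon bond, with bromine at the ring position opposite that bond. The difluoromethyl group is a single carbon bearing two fluorines and one hydrogen.

The products are isomers of their reactants, in which S8 links C1 to the substituted ring and O2 is bonded to C1 alone.

No lower barrier is named where the two lie within 1.0 kcal/mol; electronic energy and the level B3LYP-D3(BJ)/def2-SVP apply to every barrier here; no structure is optimised anew in the solvent model: the geometries are the gas-phase ones; both members' barriers are counted from the reactant at its lowest located minimum.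

The 4-bromophenyl member's barrier stands at 40.8 kcal/mol and the difluoromethyl member's at 39.7 kcal/mol in the gas phase; the gap is 1.1 kcal/mol, and the lower barrier is the difluoromethyl member's.

The 4-bromophenyl member comes to a barrier of 41.4 kcal/mol in a conductor-like polarizable continuum model of toluene, the difluoromethyl member to one of 39.9 kcal/mol, a gap of 1.5 kcal/mol with the difluoromethyl member as the lower.

Between the gas phase and the conductor-like model of toluene the two barriers move by +0.6 kcal/mol (the 4-bromophenyl member) and +0.2 kcal/mol (the difluoromethyl member); the gap, the difluoromethyl member's barrier less the 4-bromophenyl member's, goes from -1.1 kcal/mol to -1.5 kcal/mol: a move of 0.4 kcal/mol.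

Across 160 counted pairs of 145 reactions in this class, a single barrier moves by a median of 0.2 kcal/mol, the gap of a pair by a median of 0.1 kcal/mol, signs left aside; eight of ten gaps stay within 0.3 kcal/mol; 41 of the pairs have a gap that is called in the gas phase: in the conductor-like model of toluene the order is kept in 33 of these, turned round in none and too close to call in 8; this pair is among those counted.

Should a further pair of this class come up, the gap in the gas phase stands for the gap in the conductor-like model of toluene, give or take 0.3 kcal/mol in eight cases of ten; the barriers themselves move at least twice as far: 0.2 kcal/mol in the median against 0.1 kcal/mol; none of these numbers says how accurate the continuum model is.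

Here the gap moves by 0.4 kcal/mol, which is beyond the allowance of 0.3 kcal/mol; the order of the two holds, with the difluoromethyl member the lower in the gas phase as in the conductor-like model of toluene.

How often such an estimate holds was counted on some computed cases of the class; for further cases it may hold less often.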